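On the alkene `COC(=O)[CH:2]=[C:10](C)C` two methyl groups sit on C10, and C2 carries one hydrogen and a methoxycarbonyl group, attached through its carbonyl carbon. The alkene `CC(=O)O[CH:2]=[C:10](C)C` has the same two methyl groups on C10, and its C2 carries one hydrogen and an acetoxy group, attached through an oxygen. That is the one change, and it sits on C2, an atom that gains a bond. Each alkene meets the peracid `C[C:4](=[O:1])[O:5][OH:6]`, whose outer oxygen O6 carries H6. Across the step, C2-O6 and C10-O6 form, O6-O5 and O6-H6 break, and H6-O1 forms. The products are the epoxide `COC(=O)[C@H]1OC1(C)C` from one alkene and `CC(=O)O[C@H]1OC1(C)C` from the other, each with `CC(=O)O`.

The forecaster reasoned that the rate should respond mostly to the electron richness of the double bond. It reasoned that the acetoxy oxygen would release electron density into that bond. It argued that the methoxycarbonyl group would withdraw electron density from the same bond. The forecaster concluded that the acetoxy member should have the clearly lower barrier. The forecaster judged that a donor set against an acceptor on a reacting carbon should give a gap of a definite size.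

The level is ωB97M-V/def2-TZVP//B3LYP-D3(BJ)/def2-SVP in the gas phase and the energies are given in electronic energy, unless something else is named; a barrier is counted from the separated molecules. The blind forecast that the acetoxy member would have the lower barrier holds: the barrier in electronic energy above the separated molecules at ωB97M-V/def2-TZVP//B3LYP-D3(BJ)/def2-SVP in the gas phase for the acetoxy member, 20.3 kcal/mol, is lower than that for the methoxycarbonyl member, 24.2 kcal/mol. On the size of the gap, the blind forecast of 4.0 kcal/mol for the gap by which the acetoxy member would lie below the other, both barriers taken in electronic energy above the separated molecules at ωB97M-V/def2-TZVP//B3LYP-D3(BJ)/def2-SVP in the gas phase, came out 0.1 kcal/mol too large, which counts as a hit. Going from the methoxycarbonyl member to the acetoxy member, the barrier in electronic energy above the separated molecules at ωB97M-V/def2-TZVP//B3LYP-D3(BJ)/def2-SVP in the gas phase of the acetoxy member lies 3.9 kcal/mol below that of the methoxycarbonyl member.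

Now the two transition states. The bond orders are of Wiberg's kind, in the IAO basis, at B3LYP-D3(BJ)/def2-SVP. The transition state is early in both members. Bond by bond across the pair, the two members are about the same in the mean share of their change in bond order that the several forming and breaking bonds have made, the share of its change in bond order that C2-O6 has made, the share of its change in bond order that C10-O6 has made, the share of its change in bond order that H6-O1 has made, the share of its change in bond order that O6-H6 has made, the share of its change in bond order that O6-O5 has made and the synchronicity, all at the transition state.

Each member's own bonds still deserve a look. The bond to ask about on the carbon with the varied group is C2-O6. C2-O6 is further along than O6-H6 at the transition state of the methoxycarbonyl member, and at the transition state of the acetoxy member, O6-H6 is less advanced than C2-O6. The peroxide bond O6-O5 is the next to ask about. O6-O5 is further along than C2-O6 at the transition state of the methoxycarbonyl member, and at the transition state of the acetoxy member, C2-O6 is less advanced than O6-O5. Then comes C10-O6, on the carbon with the two methyl groups. C10-O6 is further along than O6-H6 at the transition state of the methoxycarbonyl member, and C10-O6 is further along than O6-H6 at the transition state of the acetoxy member. For the hydrogen on its way from O6 to O1, at the transition state of the acetoxy member, H6-O1 and O6-H6 are about equally far along.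

Now the end of the step, with the epoxide and the acid apart. Here the reaction energy in electronic energy between the separate, relaxed molecules of the two sides at ωB97M-V/def2-TZVP//B3LYP-D3(BJ)/def2-SVP in the gas phase for the methoxycarbonyl member, -48.9 kcal/mol, is higher than that for the acetoxy member, -54.8 kcal/mol. A second pair of barriers comes from the geometry calculation, where the barrier in electronic energy above the separated molecules at B3LYP-D3(BJ)/def2-SVP in the gas phase for the acetoxy member, 9.2 kcal/mol, is lower than that for the methoxycarbonyl member, 12.6 kcal/mol.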